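Notes to self on a pair of carbon shifts. Read the drawings before anything else. The hydrogen member is `C[C:2](C)=[C:5](N)[C:8](=O)[CH3:6]>>C[C:2](C)([C:5](N)=[C:8]=O)[CH3:6]` and the amino member is `C[C:2](C)=[C:5](N)[C:8](=O)[CH2:6]N>>C[C:2](C)([C:5](N)=[C:8]=O)[CH2:6]N`. In both reactants C8 is the carbonyl carbon, bonded to C6 and to C5. C5 carries an amino group and is double-bonded to C2, which bears two methyl groups. Between reactant and product C6-C8 breaks and C6-C2 forms. C5-C2 drops to a single bond, C5-C8 rises to a double bond, and the product is a ketene with four carbons on C2. The reacting atoms form a ring of four atoms at the transition state.

What is changed: the group on C6. In the hydrogen member C6 is a plain methyl carbon; in the amino member one hydrogen on C6 is replaced by an amino group. The change sits directly on the migrating atom, the one that gives up one bond and takes up another.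

The forecaster pictured C6 at the saddle point as a partly detached fragment bridging the unit C2, C5, C8. It reasoned that this unit could hold negative charge, so that C6 would take on positive character. The forecaster argued that the hydrogens of a methyl carbon would give such a centre little help. A nitrogen lone pair next to C6 was expected to feed density into the emptying orbital and spread the charge onto nitrogen. The forecaster thought the reactant would feel little of this, since there C6 is saturated and the stabilisation should appear mainly at the saddle point. The forecaster expected the amino member to have the lower barrier.

Convention for everything below: energies are given in electronic energy at B3LYP-D3/TZVP in the gas phase, unless something else is named, and a barrier is counted from the reactant as the data set optimised it on its own. The energies are the RGD1 data set's own, at B3LYP-D3/TZVP; the set assigned each saddle point to its reaction with a trained classifier and reports no path followed from any of them at a DFT level; bond orders and charges are ours, at B3LYP-D3(BJ)/def2-SVP on the data set's geometries. On which member has which barrier: the blind forecast that the amino member would have the lower barrier holds: the barrier in electronic energy at B3LYP-D3/TZVP in the gas phase (above the reactant as the data set optimised it on its own) for the amino member, 75.0 kcal/mol, is lower than that for the hydrogen member, 80.1 kcal/mol. As for the size of the gap, the blind forecast of 6.0 kcal/mol for the gap by which the amino member would lie below the other, both barriers taken in electronic energy at B3LYP-D3/TZVP in the gas phase (above the reactant as the data set optimised it on its own), came out 0.9 kcal/mol too large, which counts as a hit. In the calculation, the barrier in electronic energy at B3LYP-D3/TZVP in the gas phase (above the reactant as the data set optimised it on its own) of the amino member lies 5.1 kcal/mol below that of the hydrogen member.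

Now the two saddle points, bond by bond. For the shares of change, by bond order is meant the Wiberg bond order in the IAO basis, at B3LYP-D3(BJ)/def2-SVP on the data set's geometries. The bond C6 gives up comes up for inspection here: the share of its change in bond order that C6-C8 has made at the transition state of the amino member, 63%, is larger than that at the transition state of the hydrogen member, 56%. The computed structures then give the shares for the new bond: the share of its change in bond order that C6-C2 has made at the transition state of the amino member, 32%, is smaller than that at the transition state of the hydrogen member, 40%. For the length of that new bond, C6-C2 at the transition state of the hydrogen member, 2.21 Å, is shorter than that bond at the transition state of the amino member, 2.41 Å. On the position of the saddle point, the transition state is central in both members. On the two sides of the step: the reaction energy in electronic energy at B3LYP-D3/TZVP in the gas phase (between the molecules of the two sides, each as the data set optimised it on its own) for the hydrogen member, 14.0 kcal/mol, and that for the amino member, 14.7 kcal/mol, are about the same.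

And the C6-C8 distance at the transition state, set beside the barrier?

In this pair the lower barrier in electronic energy at B3LYP-D3/TZVP in the gas phase goes with the longer C6-C8 distance at the transition state.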